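Groups on and next to the reacting atoms, straight from the drawing: `C[N+:6](=[CH2:5])[N-:7]C(=O)C(F)(F)F.Fc1ccc([C:8]#[CH:1])cc1>>C[N:6]1[CH2:5][CH:1]=[C:8](c2ccc(F)cc2)[N:7]1C(=O)C(F)(F)F`. The step drawn here, read from left to right, is a 1,3-dipolar cycloaddition of an azomethine imine to an alkyne. The azomethine imine `[CH2:5]=[N+:6](C)[N-:7]C(=O)C(F)(F)F` is a chain of three reacting atoms, C5, N6 and N7. C5 is a bare methylene end with two hydrogens on it. N6, in the middle, carries a methyl group and the formal positive charge, and it is double-bonded to C5. N7 carries the formal negative charge and a trifluoroacetyl group, which puts a carbonyl carbon right next to the reacting nitrogen and a trifluoromethyl group on that carbonyl carbon. The alkyne `[CH:1]#[C:8]c1ccc(F)cc1` is terminal, and its two carbons differ as drawn. C1 carries one hydrogen. C8 carries a phenyl ring with a fluorine para to the alkyne. Two bonds form: C5-C1 joins the methylene end to the hydrogen-bearing alkyne carbon, and N7-C8 joins the acylated nitrogen to the aryl-bearing alkyne carbon. C5-N6 drops to a single bond, and the triple bond C1-C8 drops to a double bond. What is new in `C[N:6]1[CH2:5][CH:1]=[C:8](c2ccc(F)cc2)[N:7]1C(=O)C(F)(F)F` is a five-membered ring with no formal charges, in which the two nitrogens stand next to each other and the ring's one carbon-carbon double bond has the aryl group at C8 and a hydrogen at C1. Barriers from the separated molecules, in electronic energy, in the gas phase, on geometries optimised at B3LYP-D3(BJ)/def2-SVP. From B3LYP-D3(BJ)/def2-SVP to ωB97M-V/def2-TZVP this step's barrier goes from 4.5 kcal/mol to 12.1 kcal/mol: by +7.6 kcal/mol. Its class, 392 steps computed alike, has a median of +5.2 kcal/mol for that change, with eight of ten from +4.0 kcal/mol to +6.7 kcal/mol: this step lies over the upper end of that span. The ωB97M-V/def2-TZVP barrier of a next step computed alike is estimated from its B3LYP-D3(BJ)/def2-SVP barrier by adding the class's median, and 1.5 kcal/mol is the allowance: in eight of ten cases or more a counted step stayed within the allowance. On this step itself the barrier at B3LYP-D3(BJ)/def2-SVP lies 7.6 kcal/mol from the one at ωB97M-V/def2-TZVP; the median added brings it to 9.7 kcal/mol, 2.4 kcal/mol away: outside the allowance. The 392 steps counted include this step.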